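`CC(=O)[C:7]#[N+:5][O-:1].C/[CH:3]=[CH:6]/C`

Let us start with the ring in which the bonds change: O1, N5, C7, C3 and C6, five atoms at the saddle point. Three of them come from `CC(=O)[C:7]#[N+:5][O-:1]`, where C7 bears the acetyl group and is triply bonded to N5, which in turn is bonded to O1. The other two are the alkene carbons of `C/[CH:3]=[CH:6]/C`, each with one methyl group and one hydrogen, trans across the double bond.

We write the product beside them, `CC(=O)[C:7]1=[N:5][O:1][C@H:6](C)[C@H:3]1C`, and read off the changes. C7-C3 forms, and O1-C6 forms. C7-N5 drops to a double bond. C3-C6 drops to a single bond. The acetyl group stays on C7, and the two methyl groups stay on C3 and C6, now stereocentres of the new heterocycle.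

That is the step as drawn. What we want to know next is how high the saddle point lies, and how the number depends on the level at which we ask. A word on conventions before any energy goes on the board: the level is B3LYP-D3(BJ)/def2-SVP in the gas phase and the energies are given in electronic energy, unless something else is named; a barrier is counted from the separated molecules. All geometries come from that one optimisation; every other level is a single point on them.

At the geometry's own level we write down a barrier of 5.3 kcal/mol in electronic energy above the separated molecules at B3LYP-D3(BJ)/def2-SVP in the gas phase. The product side comes with a reaction energy of -48.8 kcal/mol in electronic energy between the separate, relaxed molecules of the two sides at B3LYP-D3(BJ)/def2-SVP in the gas phase.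

Now we keep the basis set and ask what the level without the dispersion term gives. The answer is a barrier of 12.6 kcal/mol in electronic energy above the separated molecules at B3LYP/def2-SVP//B3LYP-D3(BJ)/def2-SVP in the gas phase. As a shift, set against B3LYP-D3(BJ)/def2-SVP, B3LYP/def2-SVP//B3LYP-D3(BJ)/def2-SVP raises the barrier, counted from the separated molecules, by 7.3 kcal/mol, both in electronic energy in the gas phase.

Next the other basis set. Here the calculation finds a barrier of 11.0 kcal/mol in electronic energy above the separated molecules at B3LYP/6-31G(d)//B3LYP-D3(BJ)/def2-SVP in the gas phase. On the board, set against B3LYP-D3(BJ)/def2-SVP, B3LYP/6-31G(d)//B3LYP-D3(BJ)/def2-SVP raises the barrier, counted from the separated molecules, by 5.7 kcal/mol, both in electronic energy in the gas phase.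

What does the remaining level say? We get a barrier of 8.7 kcal/mol in electronic energy above the separated molecules at M06-2X/6-31G(d)//B3LYP-D3(BJ)/def2-SVP in the gas phase. For the last line, set against B3LYP-D3(BJ)/def2-SVP, M06-2X/6-31G(d)//B3LYP-D3(BJ)/def2-SVP raises the barrier, counted from the separated molecules, by 3.4 kcal/mol, both in electronic energy in the gas phase. Outside that comparison, ωB97M-V/def2-TZVP, which benchmarks usually find more accurate, gives this step a reaction energy of -55.8 kcal/mol on the same geometries. ωB97M-V/def2-TZVP also gives this step a barrier of 10.0 kcal/mol, though it may overshoot there.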